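`C[S@:4](=[O:9])[CH2:6][CH2:8]CCl>>C[S:4][OH:9].ClC[CH:8]=[CH2:6]`

`C[S@:4](=[O:9])[CH2:6][CH2:8]C(F)(F)F>>C[S:4][OH:9].FC(F)(F)[CH:8]=[CH2:6]`

As drawn, from left to right, either reaction is a sulfoxide syn elimination.

Both reactions share the same core: a sulfoxide with a methyl group and O9 on S4, and a three-carbon chain joined to S4 through C6. Next along that chain stands C8, which carries H8. In both, O9 takes H8: H8-O9 forms, H8-C8 breaks, C6-S4 breaks, S4-O9 drops to a single bond, and C8-C6 rises to a double bond. In the 3-chloropropyl member the chain ends in a chloromethyl group; in the 3,3,3-trifluoropropyl member it ends in a trifluoromethyl group. That end group is the one change, and it sits directly on C8, an atom of the breaking H8-C8 bond. Each member gives methanesulfenic acid, in which S4 keeps its methyl group and O9 holds the former H8. The alkene is allyl chloride from the 3-chloropropyl member and 3,3,3-trifluoropropene from the 3,3,3-trifluoropropyl member.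

A gap is called only where it is larger than 1.0 kcal/mol; a barrier means, for both members, the height above the reactant at its lowest located minimum; the energies in both media rest on the geometries optimised in the gas phase; the numbers compared are electronic energies at B3LYP-D3(BJ)/def2-SVP. In the gas phase the barrier is 24.4 kcal/mol for the 3-chloropropyl member and 22.9 kcal/mol for the 3,3,3-trifluoropropyl member; the 3,3,3-trifluoropropyl member's is the lower by 1.5 kcal/mol. In a conductor-like polarizable continuum model of toluene the calculation gives 25.4 kcal/mol for the 3-chloropropyl member and 24.1 kcal/mol for the 3,3,3-trifluoropropyl member; the 3,3,3-trifluoropropyl member's is the lower by 1.3 kcal/mol. Between the gas phase and the conductor-like model of toluene the two barriers move by +1.0 kcal/mol (the 3-chloropropyl member) and +1.2 kcal/mol (the 3,3,3-trifluoropropyl member); the gap between the two, counted as the 3,3,3-trifluoropropyl member's barrier less the 3-chloropropyl member's, changes from -1.5 kcal/mol to -1.3 kcal/mol, by 0.2 kcal/mol. Taking the counted pairs of the class together, 74 pairs of 69 reactions, a single barrier moves by a median of 1.0 kcal/mol, the gap of a pair by a median of 0.3 kcal/mol, signs left aside; eight of ten gaps keep within 0.8 kcal/mol; where the gap is called in the gas phase, in 59 pairs, the order holds in the conductor-like model of toluene in 54, turns in none and is too close to call in 5; the count holds this pair too. As for a further pair of this class, what the gap is in the gas phase serves as the estimate in the conductor-like model of toluene, and 0.8 kcal/mol is what eight of ten keep within; a single barrier is another matter: its median move, 1.0 kcal/mol, is at least twice the gap's, 0.3 kcal/mol; what is counted is how the change of medium carries through a pair, not the error of the continuum model. Worked on this pair: a move of 0.2 kcal/mol, within the 0.8 kcal/mol that eight of ten keep; the pair's order holds: the 3,3,3-trifluoropropyl member has the lower barrier in the gas phase and in the conductor-like model of toluene.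

How often such an estimate holds was counted on some computed cases of the class; for further cases it may hold less often.

The def2-SVP basis is too small for the bonds of oxidised sulfur. With the geometries unchanged, a better level, ωB97M-V/def2-TZVP, gives gas-phase barriers of 35.8 kcal/mol for the 3-chloropropyl member and 33.9 kcal/mol for the 3,3,3-trifluoropropyl member.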